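`C[C:6](C)=[N+:8](C(F)F)[BH3-:3]`

C6 carries two methyl groups and a double bond to N8; N8 carries a difluoromethyl group and B3, which holds three hydrogens, H3 among them: `C[C:6](C)=[N+:8](C(F)F)[BH3-:3]>>C[CH:6](C)[N:8](C(F)F)[BH2:3]`. As drawn, from left to right, this step is a hydride shift from boron to carbon in the Lewis adduct of a borane and an imine. The step starts from the Lewis adduct of the borane and the imine, and the B-N bond stays; the saddle point and the path are computed here for that adduct alone, in the gas phase. In the reactant, N8 bears a formal plus charge and B3 a formal minus charge. H3 passes from B3 to C6: the B3-H3 bond breaks and the H3-C6 bond forms. The C6-N8 bond drops to a single bond. Both formal charges are gone in the product, a neutral aminoborane. Its N8 bears the difluoromethyl group, an isopropyl group with C6 at its centre, and B3. C6 now has the former H3 beside its two methyl groups, and B3 has three bonds, two of them to hydrogen. Every barrier here is an electronic energy at B3LYP-D3(BJ)/def2-SVP; each barrier stands above the reactant at its lowest located minimum; the structures are the gas-phase ones throughout, and a solvent model is laid on them in single-point calculations. For this step the calculation gives a barrier of 22.6 kcal/mol in the gas phase and of 24.6 kcal/mol in a conductor-like polarizable continuum model of acetonitrile; the shift with the change of medium is +2.0 kcal/mol. Across the 108 steps counted in this class, the same change of medium shifts the barrier by +2.7 kcal/mol in the median, and by +1.9 kcal/mol to +3.3 kcal/mol in eight of ten; this step, itself counted, lies within that span. For a further step that belongs to this class, add 2.7 kcal/mol to its barrier in the gas phase to estimate the one in the conductor-like model of acetonitrile; the margin that goes with the estimate is 0.8 kcal/mol (so far does the span reach from its median); the margin is as wide as the shift scatters in the class and says nothing of a model's accuracy. Carried out on this step, the rule gives 22.6 kcal/mol plus 2.7 kcal/mol, that is 25.3 kcal/mol; computed in the conductor-like model of acetonitrile, the barrier is 24.6 kcal/mol, so that 0.7 kcal/mol lies between the two, inside the margin; the barrier in the gas phase, left as it is, lies 2.0 kcal/mol from the value computed in the conductor-like model of acetonitrile.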